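In `N[CH:6](O)[CH:7](N)[NH:2][CH3:9]>>N[CH-:7][NH+:2]=[CH2:9].N[CH2:6]O`, C6-H9 forms. C6-C7 breaks, and C9-H9 breaks. Its class: steps of two public data sets, computed anew, in which bonds between the same elements form, break and change their order in the same pattern. The reactant `N[CH:6](O)[CH:7](N)[NH:2][CH3:9]` is one open chain, and no ring is drawn anywhere in this reaction. Along the chain run C6, C7, N2 and C9, in that sequence. C6 bears an amino group, a hydroxyl group and one hydrogen beside its bond to C7. C7 bears a second amino group and one hydrogen beside its bonds to C6 and N2. N2 is the nitrogen of a secondary amine: it is bonded to C7 and C9 and carries one hydrogen of its own. C9 is a methyl carbon, and H9 is one of its three hydrogens. No atom of the reactant carries a formal charge. The atom that takes up H9 is C6, at the far end of the chain from C9. In the same step, H9 passes from C9 to C6 and C6-C7 breaks, and the one molecule becomes two. The neutral product `N[CH2:6]O` has C6 bearing the former H9 beside its amino group, its hydroxyl group and its original hydrogen. The other product, `N[CH-:7][NH+:2]=[CH2:9]`, holds a new double bond from N2 to C9, and C9 is now a methylene end. There N2 carries a positive formal charge and C7 a negative one, with the amino group and the hydrogen of C7 still in place. Electronic energies in the gas phase, barriers from the minimum at the reactant end of the path; both levels on geometries from B3LYP-D3(BJ)/def2-SVP. Between B3LYP/def2-SVP and B3LYP-D3(BJ)/def2-SVP this step's barrier moves by -0.2 kcal/mol: from 69.2 kcal/mol to 69.0 kcal/mol. The class's own record, 79 steps computed alike: a median move of -0.2 kcal/mol, eight of ten from -0.6 kcal/mol to +0.7 kcal/mol: this step lies inside that span. The class's median move, -0.2 kcal/mol, is small: what counts on a next step of this class computed alike is the allowance: the barrier at B3LYP/def2-SVP with the median added came within 0.9 kcal/mol of the barrier at B3LYP-D3(BJ)/def2-SVP in eight of ten or more of these steps. For this step the sum is 69.0 kcal/mol and the barrier at B3LYP-D3(BJ)/def2-SVP 69.0 kcal/mol: 0.0 kcal/mol apart, within the allowance; without the median added the miss is 0.2 kcal/mol; this step is one of the 79 steps counted. On the same geometries the more reliable ωB97M-V/def2-TZVP gives this step a barrier of 77.0 kcal/mol.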